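In `[H]/N=[C:1](\[N:6]=[C:2](N)N)[O:3]C>>C[O:3][C:2](N)(N)[N:6]=[C:1]=N` the bond to be made is C2-O3 and the bond to be broken is C1-O3. A class means here the same pattern of bonds that form, break or change their order, between the same elements; its members are steps of two public data sets, computed anew.

The reactant is a neutral open chain in which N6 links two carbon atoms. C1 carries three neighbours: O3, which bears a methyl group; N6, joined to it by a single bond as drawn; and a terminal nitrogen, joined to it by a double bond and bearing one hydrogen. C2 carries N6 through a double bond and two amino groups, each attached by a single bond. The drawing holds no ring, and neither molecule carries a formal charge. The two sides of the reaction are isomers: nothing enters and nothing leaves.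

O3 is the one oxygen atom in the molecule, and it keeps its methyl group throughout. The step hands it from C1 to C2, the two carbon atoms flanking N6. At the saddle point the reacting atoms C1, N6, C2 and O3 form a ring of four atoms. In the same step C2-N6 drops to a single bond and C1-N6 rises to a double bond. The terminal nitrogen keeps its hydrogen and its double bond to C1.

New in the product are the C2-O3 bond and a carbodiimide unit: C1 now bears two nitrogen atoms, each through a double bond, and C2 is a saturated carbon bearing O3, N6 and both amino groups.

On geometries from B3LYP-D3(BJ)/def2-SVP throughout: electronic energies in the gas phase, with barriers from the minimum at the reactant end of the path. This step's barrier reads 57.3 kcal/mol at M06-2X/def2-TZVP and 53.8 kcal/mol at ωB97M-V/def2-TZVP, a move by -3.5 kcal/mol. Among the 72 steps of its class computed alike the median move is -3.7 kcal/mol; between -4.5 kcal/mol and -2.5 kcal/mol lie eight of ten: this step lies inside that span. What to allow for on a next step of this class computed alike: 1.2 kcal/mol around the barrier at M06-2X/def2-TZVP with the class's median added, as in eight of ten or more of these steps. On this step itself 57.3 kcal/mol with the median added gives 53.6 kcal/mol, 0.2 kcal/mol from the 53.8 kcal/mol at ωB97M-V/def2-TZVP: within that allowance; taken as it is, the barrier at M06-2X/def2-TZVP misses that at ωB97M-V/def2-TZVP by 3.5 kcal/mol; this step is one of the 72 steps counted.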